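Let us start at the board with what the drawing gives us, and take the two partners in turn. On one side we have `C[C:9]#[N+:1][CH2-:3]`. C9 carries a methyl group and is triple-bonded to N1, which bears the formal positive charge. C3, the methylene end on the far side of N1, bears the formal negative charge and has no other group on it. On the other side we have `C[C:8](C)=[CH:4]C1OCCO1`. C8 carries two methyl groups and no hydrogen, and it is double-bonded to C4. C4 carries one hydrogen and a ring with two oxygens in it. That ring has five members.

Written out in full, the step is `C[C:9]#[N+:1][CH2-:3].C[C:8](C)=[CH:4]C1OCCO1>>C[C:9]1=[N:1][CH2:3][C:8](C)(C)[C@@H:4]1C1OCCO1`. As drawn, from left to right, this step is a 1,3-dipolar cycloaddition of a nitrile ylide to an alkene.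

Now we read the changes off the drawing. Two bonds form, C9-C4 and C3-C8. The carbon with the methyl group on the nitrile side meets the alkene carbon that holds the oxygen ring, and the methylene end meets the carbon with the two methyl groups. C4-C8 drops to a single bond. In the drawn product, N1 has a double bond where the triple bond stood, C8 has four carbon neighbours, and C3 is a methylene group between N1 and C8. The product holds a new ring of five atoms beside the old one.

We need a common language for what comes next. Here the level is B3LYP-D3(BJ)/def2-SVP in the gas phase, energies are told in electronic energy and a barrier is measured from the complex of the two partners, save where something else is named. Also, the bond orders are of Wiberg's kind, in the IAO basis.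

Let us keep our eyes on C9 with its partner C4, and on C3 with its partner C8. The point at 1% of the stretch of the path in which the bonds change has an electronic energy at B3LYP-D3(BJ)/def2-SVP in the gas phase of 7.7 kcal/mol above the complex of the two partners, with 2.69 Å for C9-C4 (bond order 0.06), 2.97 Å for C3-C8 (0.05).

Where does the transition state lie? The transition state is reached at 35% of the stretch of the path in which the bonds change. The climb to it comes out as a barrier of 11.5 kcal/mol in electronic energy above the complex of the two partners at B3LYP-D3(BJ)/def2-SVP in the gas phase. Beside it we write a barrier of 12.8 kcal/mol in electronic energy above the complex of the two partners at ωB97M-V/def2-TZVP//B3LYP-D3(BJ)/def2-SVP in the gas phase.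

How far have C9-C4 and C3-C8 come at that saddle point? The two forming bonds have made 22% of their change in bond order at the transition state, on average: by that measure (under 40% early, over 60% late) it is early; where it lies on the way, in per cent of the stretch, is another measure.

Do these two bonds change one after the other, or side by side? Along the path C3-C8 and C9-C4 change together. Along the path the bonds change in one stage.

We go back to C9 and C3 once more, now beyond the saddle point. The point at 48% of the stretch of the path in which the bonds change has an electronic energy at B3LYP-D3(BJ)/def2-SVP in the gas phase of 9.1 kcal/mol above the complex of the two partners, with 2.26 Å for C9-C4 (bond order 0.38), 2.36 Å for C3-C8 (0.39). The path goes on beyond the point at 48% of that stretch: the energy there is still 73.2 kcal/mol above the minimum at the product end of the path. Between the two ends we have a reaction energy that comes to -64.1 kcal/mol in electronic energy between the minima at the two ends of the path at B3LYP-D3(BJ)/def2-SVP in the gas phase. With the geometries unchanged, a better level, ωB97M-V/def2-TZVP, gives this step a reaction energy of -73.1 kcal/mol.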